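`CC(C)/[CH:3]=[S+:2]/[O-:4].O=C[CH:5]=[CH2:6]>>CC(C)[C@H:3]1[S:2][O:4][CH2:6][C@@H:5]1C=O`

`CC(C)/[CH:3]=[S+:2]/[O-:4].FC(F)(F)C(F)(F)[CH:5]=[CH2:6]>>CC(C)[C@H:3]1[S:2][O:4][CH2:6][C@@H:5]1C(F)(F)C(F)(F)F`

Read from left to right, both reactions drawn here are of one class: each is a 1,3-dipolar cycloaddition of a sulfine (a thiocarbonyl oxide) to an alkene.

The single change between the two structures is the group on C5: the formyl member carries a formyl group there, and the pentafluoroethyl member carries a pentafluoroethyl group, a two-carbon chain with two fluorine atoms on the carbon attached to C5 and three on the terminal carbon. The sulfine is the same molecule in both members. Its C3 bears an isopropyl group and one hydrogen and is doubly bonded to S2, which is joined to O4; the drawing places a formal positive charge on S2 and a formal negative charge on O4. In the alkene partner, C5 is doubly bonded to C6, a methylene end.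

In both reactions two bonds form, C3-C5 and O4-C6. C3-S2 drops to a single bond, and C5-C6 drops to a single bond. No bond breaks in the drawing. The varied group therefore sits directly on a reacting atom: C5 gains the new bond to C3.

Each product is a saturated five-membered ring, running S2, C3, C5, C6, O4 and back to S2, with no formal charges. The isopropyl group stands on C3, the formyl or pentafluoroethyl group on C5, and C6 is a methylene unit between C5 and O4.

A gap is called only where it is larger than 1.0 kcal/mol; the zero of both barriers is the separated molecules; no structure is optimised anew in the solvent model: the geometries are the gas-phase ones; the numbers compared are electronic energies at B3LYP-D3(BJ)/def2-SVP.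

In the gas phase one finds a barrier of 4.2 kcal/mol for the formyl member and of 5.9 kcal/mol for the pentafluoroethyl member: the formyl member has the lower one, by 1.7 kcal/mol.

In a conductor-like polarizable continuum model of acetonitrile the barrier is 7.2 kcal/mol for the formyl member and 8.9 kcal/mol for the pentafluoroethyl member; between the two lies a gap of 1.7 kcal/mol, the formyl member being the lower.

Set against the gas phase, the conductor-like model of acetonitrile moves the formyl member's barrier by +3.0 kcal/mol and the pentafluoroethyl member's by +3.0 kcal/mol: taken as the pentafluoroethyl member's barrier less the formyl member's, the gap is +1.7 kcal/mol before the change and after, no move to the tenth.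

Taking the counted pairs of the class together, 436 pairs of 356 reactions, by size, the median move is 2.2 kcal/mol for a barrier and 0.7 kcal/mol for a gap, and eight gaps of ten move by 1.1 kcal/mol or less; counted over the 297 pairs whose gap is called in the gas phase: the same order in the conductor-like model of acetonitrile in 252, the other order in none, too close to call in 45; the count holds this pair too.

As for a further pair of this class, the gap in the conductor-like model of acetonitrile is estimated as the gap in the gas phase, plus or minus 1.1 kcal/mol in eight cases of ten; against a gap's 0.7 kcal/mol, a barrier's own median move is 2.2 kcal/mol: twice as much or more; how true the continuum model is lies outside these numbers.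

Worked on this pair: a move of 0.0 kcal/mol, within the 1.1 kcal/mol that eight of ten keep; the pair's order holds: the formyl member has the lower barrier in the gas phase and in the conductor-like model of acetonitrile.

How often such an estimate holds was counted on some computed cases of the class; for further cases it may hold less often.

A basis as small as def2-SVP describes oxidised sulfur poorly. B3LYP-D3(BJ)/def2-SVP puts the gas-phase barriers too low: on the same geometries ωB97M-V/def2-TZVP gives 16.1 kcal/mol for the formyl member and 18.5 kcal/mol for the pentafluoroethyl member.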